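`N[N:2]([NH2:8])[CH2:4]C[CH:9]=[O:7]`

Two bonds have to be made, C4-C9 and O7-H8, and two have to be broken, C4-N2 and N8-H8. The starting molecule is `N[N:2]([NH2:8])[CH2:4]C[CH:9]=[O:7]`. It carries an aldehyde group at one end of a three-carbon chain and a nitrogen with two amino groups at the other end.

What do these four changes leave? When C4-C9 closes, the chain becomes a ring of three carbons, and H8 arrives on O7, which gives `C1[CH:9]([OH:7])[CH2:4]1`. In the same step C9-O7 drops to a single bond. The nitrogen fragment departs as `[H]/[N:8]=[N:2]/N`, in which N2-N8 rises to a double bond.

How are the reacting atoms arranged at the saddle point? They form a ring of six atoms: H8, O7, C9, C4, N2 and N8. The saddle point and the minima on both sides of it were optimised at B3LYP-D3(BJ)/def2-SVP, and every other level enters as a single point on those geometries.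

How high is the barrier, and how much does the number depend on the level that is named with it? A convention is needed here: barriers are counted from the minimum at the reactant end of the path; unless something else is named they are given in electronic energy, in the gas phase, at B3LYP-D3(BJ)/def2-SVP.

What does the dispersion term do? For this saddle point, at B3LYP-D3(BJ)/def2-SVP, in electronic energy, the D3(BJ) dispersion term moves the barrier, counted from the minimum at the reactant end of the path, by 0.1 kcal/mol, which counts as about the same.

What does the change to another level with another basis set do? In the calculation, going from B3LYP-D3(BJ)/def2-SVP to M06-2X/def2-TZVP//B3LYP-D3(BJ)/def2-SVP, in electronic energy in the gas phase, raises the barrier, counted from the minimum at the reactant end of the path, by 8.9 kcal/mol.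

And the remaining level? Here going from B3LYP-D3(BJ)/def2-SVP to ωB97M-V/def2-TZVP//B3LYP-D3(BJ)/def2-SVP, in electronic energy in the gas phase, raises the barrier, counted from the minimum at the reactant end of the path, by 9.2 kcal/mol.

Which barriers stand behind these shifts? Level by level, on the geometries optimised at B3LYP-D3(BJ)/def2-SVP, the saddle point's and those of the minima on both sides, the barrier in electronic energy above the minimum at the reactant end of the path in the gas phase comes to 44.7 kcal/mol at B3LYP-D3(BJ)/def2-SVP, 44.8 kcal/mol at B3LYP/def2-SVP, 53.5 kcal/mol at M06-2X/def2-TZVP and 53.9 kcal/mol at ωB97M-V/def2-TZVP.

Where does the product end of the path lie in energy? The geometry's own level has a reaction energy of 0.6 kcal/mol in electronic energy between the minima at the two ends of the path at B3LYP-D3(BJ)/def2-SVP in the gas phase. Leaving the dispersion term out yields a reaction energy of -1.6 kcal/mol in electronic energy between the minima at the two ends of the path at B3LYP/def2-SVP//B3LYP-D3(BJ)/def2-SVP in the gas phase. The third level comes to a reaction energy of 1.0 kcal/mol in electronic energy between the minima at the two ends of the path at M06-2X/def2-TZVP//B3LYP-D3(BJ)/def2-SVP in the gas phase. The fourth level returns a reaction energy of 2.4 kcal/mol in electronic energy between the minima at the two ends of the path at ωB97M-V/def2-TZVP//B3LYP-D3(BJ)/def2-SVP in the gas phase.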